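I start with the ring as drawn. The reactant is `[cH:1]1[cH:8]cn[cH:9][cH:7]1`, a six-membered ring with one nitrogen. C1 sits opposite that nitrogen and carries H1. Its two ring neighbours are C7 and C8, each with one hydrogen of its own. C9 links C7 to the nitrogen.

Now the product, `[C-:1]1=[CH:8]C=[N+]=[CH:9][CH2:7]1`. H1 has moved one atom over. C1-H1 breaks and C7-H1 forms. C7 then holds two hydrogens and four single bonds. C1 is left with a formal negative charge, and the nitrogen is drawn with a formal positive one. The reacting atoms C1, C7 and H1 make a ring of three atoms at the transition state. No second molecule takes part.

What would one expect from that alone? The forecaster reasoned that the saturated C7 would interrupt the conjugated ring, and that the charges would have to separate with no solvent around. It reasoned that the nitrogen would carry the positive charge more willingly than a carbon would. The forecaster judged the cost to be very large all the same, so it expected a product high above the reactant and a transition state higher still. The forecaster pictured H1 bridging C1 and C7 in a three-centre arrangement. It reasoned that a climb like this should give a late transition state. The forecaster expected C1-H1 to be largely broken before C7-H1 was well formed. It expected a single passage with no intermediate and no hidden second event.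

I need conventions before I walk the path. For the energies, unless something else is named, an energy here is an electronic energy at B3LYP-D3(BJ)/def2-SVP in the gas phase, and a barrier is counted from the minimum at the reactant end of the path. For the bonds, bond orders are Wiberg bond orders in the IAO basis.

I begin near the reactant end and look at where H1 stands between its two carbons. There, 9% into the stretch of the path in which the bonds change, the electronic energy at B3LYP-D3(BJ)/def2-SVP in the gas phase stands at 61.2 kcal/mol above the minimum at the reactant end of the path; C7-H1 is 1.63 Å long (bond order 0.08), C1-H1 is 1.16 Å long (0.86).

Next I go toward the top and look at the same two distances again. The calculation has it that 52% into that stretch the energy stands at 96.8 kcal/mol; C7-H1 is 1.23 Å long (bond order 0.58), C1-H1 is 1.47 Å long (0.32).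

Where is the top itself? In the calculation the transition state lies at 55% of the stretch of the path in which the bonds change. On its position: the blind forecast that the transition state would be late holds: judged by how far the bond changes have come, the transition state is late.

Which of the two bonds to H1 moves when? I check each one. For the old bond, C1-H1 reaches half of its change at 41% of the stretch of the path in which the bonds change. For the new bond, C7-H1 reaches half of its change at 43% of that stretch. At the top, C1-H1 and C7-H1 are about equally far along at the transition state. On the sequence: the blind forecast that C1-H1 would change before C7-H1 along the path stays open: the calculation does not settle it.

How many events does the path hold? On that question the forecast that the path would run in one stage holds: the path has a single stage.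

Now the height. The calculation gives a barrier of 96.9 kcal/mol in electronic energy above the minimum at the reactant end of the path at B3LYP-D3(BJ)/def2-SVP in the gas phase. On the same geometries the second level gives a barrier of 94.8 kcal/mol in electronic energy above the minimum at the reactant end of the path at ωB97M-V/def2-TZVP//B3LYP-D3(BJ)/def2-SVP in the gas phase. As for the number that was committed to, the blind forecast of 78.0 kcal/mol for the barrier in electronic energy above the minimum at the reactant end of the path at B3LYP-D3(BJ)/def2-SVP in the gas phase came out 18.9 kcal/mol too low.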